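Look at what sits on the reacting atoms in the reaction as drawn, `[BH3-:9][NH3+:6].COCC[C:2](C)=[O:4]>>[BH2:9][NH2:6].COCC[C@@H:2](C)[OH:4]`. On the left, `[BH3-:9][NH3+:6]` has a boron atom, B9, bonded straight to a nitrogen atom, N6. B9 carries three hydrogens, among them H9, and a formal negative charge; N6 carries three hydrogens, among them H6, and a formal positive charge. The partner, `COCC[C:2](C)=[O:4]`, is a ketone. Its carbonyl carbon C2 carries a methyl group and a chain of two methylene groups that ends in a methoxy group, and its carbonyl oxygen O4 is bonded to C2 alone. The step drawn here, read from left to right, is a transfer of two hydrogens from an amine borane to a carbonyl group. H9 is the hydrogen that passes from boron to carbon: B9-H9 breaks and H9-C2 forms. H6 is the hydrogen that passes from nitrogen to oxygen: H6-N6 breaks and H6-O4 forms. C2-O4 drops to a single bond. B9 and N6, the two atoms giving up a hydrogen, are neighbours, and C2 and O4, the two receiving one, are neighbours as well. The methyl group, the methylene groups and the methoxy group stand outside the list of changing bonds. On the right stand `[BH2:9][NH2:6]` and the alcohol `COCC[C@@H:2](C)[OH:4]`. In the alcohol, C2 now bears the former H9, O4, the methyl group and the chain, and O4 bears the former H6. Those are four different groups on one carbon, and the product is drawn with one definite handedness there. In the other product, B9 and N6 stay bonded to each other, each with two hydrogens, and the formal charges are gone. On geometries from B3LYP-D3(BJ)/def2-SVP throughout: electronic energies in the gas phase, with barriers from the complex of the two partners. The two molecules first bind to a complex that lies 9.1 kcal/mol below them at B3LYP/def2-SVP; from the separated molecules the saddle point stands at 6.4 kcal/mol: the barriers here count from the complex, where the climb starts. Keep basis-set superposition in mind: with a double-zeta basis, partners that sit close use each other's basis functions, so the complex and the saddle point both come out a few kcal/mol too low relative to the separated molecules. At B3LYP/def2-SVP this step's barrier is 15.5 kcal/mol, at B3LYP-D3(BJ)/def2-SVP 13.8 kcal/mol: a move by -1.7 kcal/mol. For that change the class's median is -1.3 kcal/mol over 155 steps computed alike; eight of ten lie between -2.3 kcal/mol and -0.7 kcal/mol; this step lies inside that span. A next step of this class computed alike: its barrier at B3LYP/def2-SVP plus the class's median, give or take 1.0 kcal/mol, is what to expect at B3LYP-D3(BJ)/def2-SVP: it held in eight of ten or more of these steps. For this step too the sum came within the allowance: 14.2 kcal/mol, 0.4 kcal/mol from its barrier at B3LYP-D3(BJ)/def2-SVP; taken as it is, the barrier at B3LYP/def2-SVP misses that at B3LYP-D3(BJ)/def2-SVP by 1.7 kcal/mol; this step is one of the 155 steps counted.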